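How high is the barrier when the tert-butyl radical meets this substrate, and how long is the new bond at the saddle point?

Read the drawing first: `C([C:7](C(c1ccccc1)=O)=[CH2:5])/C(C(=O)c1ccccc1)=C\c1ccc(cc1)C.[C:2](C)(C)C>>c1cc(C)ccc1/C=C(\C[C:7]([CH2:5][C:2](C)(C)C)C(=O)c1ccccc1)C(=O)c1ccccc1`. The methylene carbon C5 is double-bonded to C7. C7 bears a benzoyl group and a methylene link to the second alkene, which carries another benzoyl group and a para-methylphenyl ring. C2 is the central carbon of the tert-butyl radical and bears three methyl groups. The step is an attack of a carbon radical at the methylene end of an alkene that bears a carbonyl group. C5-C2 forms, and C5-C7 becomes single.

The forecaster reasoned that the tert-butyl radical is strongly nucleophilic. It reasoned that the aryl ketone lowers the acceptor orbital of the alkene, so charge should flow from the radical toward the enone. The forecaster argued that this polar assistance should ease the addition, and that trading a pi bond for a new sigma bond should ease it too. The forecaster assumed that the dispersion contact between the partners would be partly lost at the oriented transition state, and that this would add to the barrier. It concluded that the transition state should be early, and that the forming C5-C2 bond should be long, past a normal single bond.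

Now compare the structures. The reactant has C5-C7 measuring 1.33 Å at the reactant end. The transition state shows C5-C2 of length 2.38 Å in the transition state, with a C5-C7 separation of 1.35 Å in the transition state. The forecast of 2.35 Å for C5-C2 turned out 0.03 Å too short. The product has C5-C2 of length 1.56 Å in the path's last minimum, next to C5-C7 measuring 1.49 Å at the product end.

That brings us to your question about the height. Barriers count from the partners' complex, in gas-phase electronic energy. The origin of both geometries and energies is OrbMol v2 (a neural network potential). The calculation returns a barrier that comes to 2.3 kcal/mol. The blind forecast of 6.0 kcal/mol for the barrier lay 3.7 kcal/mol too high. For the overall step, the calculation adds a reaction energy of -29.0 kcal/mol from one end of the path to the other. One conformer and arrangement of the partners was followed, and a lower one may exist. The potential approximates ωB97M-V in def2-TZVPD.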